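Question: in the step `CCOC[CH:1]=[O+:7][BH-:9](C)C>>CCOC[CH2:1][O:7][B:9](C)C`, what happens to the atoms H9, C1 and B9, where does the transition state lie and how high is the barrier?

Answer: the bond H9-C1 has to be made and the bond B9-H9 has to be broken. These are the two bonds drawn as forming and breaking, and H9 is the one atom that changes partner. The step drawn here, read from left to right, is a hydride shift from boron to carbon in the Lewis adduct of a borane and a carbonyl compound.

Read the left side, `CCOC[CH:1]=[O+:7][BH-:9](C)C`, atom by atom. An ethyl group is bonded to an ether oxygen, and that oxygen is joined through a methylene group to C1. C1 carries one hydrogen of its own and is doubly bonded to O7. O7 bears a formal positive charge and is joined to B9. B9 bears a formal negative charge and holds two methyl groups and H9.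

Read the right side, `CCOC[CH2:1][O:7][B:9](C)C`, in the same way. C1 now holds the former H9 as well as its own hydrogen, C1-O7 drops to a single bond, and B9 is left with two methyl groups and O7. Both formal charges are gone. The ethyl group, the ether oxygen and the methylene group appear unchanged on both sides, and the two methyl groups stay on B9. Neither side gains or loses an atom, so this is a change within one molecule.

Two conventions come next. Unless something else is named, an energy here is an electronic energy at B3LYP-D3(BJ)/def2-SVP in the gas phase, and a barrier is counted from the minimum at the reactant end of the path. Further, the bond orders are of Wiberg's kind, in the IAO basis. The path has a single stage.

Where does the transition state lie? The transition state comes at 19% of the stretch of the path in which the bonds change. The atoms to look at there are H9, C1 and B9, the three named in the question. At 19% of the stretch of the path in which the bonds change the electronic energy at B3LYP-D3(BJ)/def2-SVP in the gas phase is 11.0 kcal/mol above the minimum at the reactant end of the path, with H9-C1 at 1.94 Å (bond order 0.10), B9-H9 at 1.26 Å (0.80).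

How high is the barrier? The climb comes to a barrier of 11.0 kcal/mol in electronic energy above the minimum at the reactant end of the path at B3LYP-D3(BJ)/def2-SVP in the gas phase. Right beside it stands a barrier of 10.7 kcal/mol in electronic energy above the minimum at the reactant end of the path at ωB97M-V/def2-TZVP//B3LYP-D3(BJ)/def2-SVP in the gas phase.

How much of their change in bond order have the two bonds made at the transition state? The two forming and breaking bonds have made 13% of their change in bond order at the transition state, on average: by that measure (under 40% early, over 60% late) it is early; where it lies on the way, in per cent of the stretch, is another measure.

Then the labels to read are the same again: H9-C1 for the bond being made and B9-H9 for the bond being broken. At 94% of the stretch of the path in which the bonds change the electronic energy at B3LYP-D3(BJ)/def2-SVP in the gas phase is 24.6 kcal/mol below the minimum at the reactant end of the path, with H9-C1 at 1.12 Å (bond order 0.86), B9-H9 at 1.93 Å (0.05). The point at 94% of that stretch is not the path's end: its energy stands 21.8 kcal/mol above the minimum at the product end of the path. The step has a reaction energy in electronic energy between the minima at the two ends of the path at B3LYP-D3(BJ)/def2-SVP in the gas phase that comes to -46.4 kcal/mol.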